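When `O=[C:7]=[C:4](Cl)Cl` meets `CC(C)(C)C[C:6]#[CH:5]`, which alkyne carbon ends up bonded to the carbonyl carbon C7?

Take stock of the atoms. The ketene has two carbons joined by a double bond: C7, which carries the oxygen, and C4, which carries both chlorines. The alkyne has two carbons joined by a triple bond: C5, the terminal one with its hydrogen, and C6, which carries a methylene group capped by a tert-butyl group. Each carbon of the ketene has to pair up with one carbon of the alkyne, and you can do that in exactly two ways.

Write the first way down as a reaction: `O=[C:7]=[C:4](Cl)Cl.CC(C)(C)C[C:6]#[CH:5]>>CC(C)(C)C[C:6]1=[CH:5][C:7](=O)[C:4]1(Cl)Cl`. Here C7 goes to the unsubstituted carbon C5 and C4 goes to C6, and the new bonds are C7-C5 and C4-C6. Now the second way: `O=[C:7]=[C:4](Cl)Cl.CC(C)(C)C[C:6]#[CH:5]>>CC(C)(C)C[C:6]1=[CH:5][C:4](Cl)(Cl)[C:7]1=O`. This time C7 goes to the substituted carbon C6 and C4 goes to C5, and the new bonds are C7-C6 and C4-C5.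

Look at the two products side by side. Both contain a four-membered ring with one carbon-carbon double bond, a carbonyl group and a carbon bearing both chlorines. In the product of the first way, the ring carbon bearing the side chain is bonded to the carbon with the chlorines; in the product of the second way, it is bonded to the carbonyl carbon. On both paths C4-C7 drops to a single bond and C5-C6 drops from a triple to a double bond. The fork comes down to which end meets which.

To follow the new bonds along each path you need a yardstick: bond orders are Wiberg bond orders in the IAO basis, at B3LYP-D3(BJ)/def2-SVP. That leaves three questions open. How far has each new bond come at each transition state? How high is each barrier? And what sets the two transition states apart?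

Start with the unsubstituted carbon to carbonyl carbon path, with C7 heading for C5 and C4 heading for C6. Which of these two bonds is in front at the transition state? At the transition state of the unsubstituted carbon to carbonyl carbon path, C4-C6 is less advanced than C7-C5. How far has each come? C7-C5 stands at 42% of its change in bond order at the transition state of the unsubstituted carbon to carbonyl carbon path, and C4-C6 stands at 7% of its change in bond order.

Now turn to the substituted carbon to carbonyl carbon path, where C7 heads for C6 and C4 heads for C5. You ask the same thing here. At the transition state of the substituted carbon to carbonyl carbon path, C7-C6 is further along than C4-C5. And the figures? C7-C6 stands at 59% of its change in bond order at the transition state of the substituted carbon to carbonyl carbon path, and C4-C5 stands at 17% of its change in bond order.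

Where do these two structures stand between reactants and products? The transition state is early in both paths.

Time for the energies. Here the level is ωB97M-V/def2-TZVP//B3LYP-D3(BJ)/def2-SVP in the gas phase, energies are told in electronic energy and a barrier is measured from the separated molecules, save where something else is named. Both paths start from one and the same pair of molecules. How far apart are the two barriers? From the unsubstituted carbon to carbonyl carbon path to the substituted carbon to carbonyl carbon path the barrier in electronic energy above the separated molecules at ωB97M-V/def2-TZVP//B3LYP-D3(BJ)/def2-SVP in the gas phase goes up by 7.1 kcal/mol, from 12.1 kcal/mol to 19.2 kcal/mol. What does that make of the fork? The unsubstituted carbon to carbonyl carbon path is favoured over the substituted carbon to carbonyl carbon path, of the paths computed. Look also at the barriers from the geometry calculation: the barrier in electronic energy above the separated molecules at B3LYP-D3(BJ)/def2-SVP in the gas phase on the unsubstituted carbon to carbonyl carbon path, 5.8 kcal/mol, is lower than that on the substituted carbon to carbonyl carbon path, 12.5 kcal/mol.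

Is the gap already there in the products? Set the two reaction energies next to each other. The reaction energy in electronic energy between the separate, relaxed molecules of the two sides at ωB97M-V/def2-TZVP//B3LYP-D3(BJ)/def2-SVP in the gas phase on the unsubstituted carbon to carbonyl carbon path, -55.8 kcal/mol, and that on the substituted carbon to carbonyl carbon path, -55.4 kcal/mol, are about the same.

That brings you back to the transition states themselves. Lay the two paths next to each other and go through the bonds again. How much of the bond making has happened, on average, at each saddle point? The mean share of their change in bond order that the two forming bonds have made at the transition state of the unsubstituted carbon to carbonyl carbon path, 25%, is smaller than that at the transition state of the substituted carbon to carbonyl carbon path, 38%. And how evenly do the two new bonds come along on each path? The synchronicity at the transition state of the unsubstituted carbon to carbonyl carbon path, 0.29, is smaller than that at the transition state of the substituted carbon to carbonyl carbon path, 0.45.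

Does the mean share of bond change at the transition state go along with the barrier here?

In this pair the lower barrier in electronic energy above the separated molecules at ωB97M-V/def2-TZVP//B3LYP-D3(BJ)/def2-SVP in the gas phase goes with the smaller mean share of their change in bond order that the two forming bonds have made at the transition state.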